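In `N[C:2](=O)/[C:8](=[CH:1]/O)[NH2:5]>>N[C:2](=O)[CH:1](O)[C-:8]=[NH2+:5]` C2-C1 has to form and C2-C8 has to break. By its class are meant the steps of two public data sets, computed anew, that share its pattern of bonds formed, broken and changed in order between the same elements. The reactant `N[C:2](=O)/[C:8]([NH2:5])=[CH:1]/O` is an open-chain alkene with its double bond between C8 and C1. C8 carries two groups: an amino group with the nitrogen N5, and a carboxamide group whose carbonyl carbon is C2. C1 carries one hydrogen and a hydroxyl group. C2 bears its carbonyl oxygen and an amino nitrogen of its own, and neither of these two atoms belongs to a bond that changes. The molecule has no ring and no formal charge. The reacting atoms are C1, C2, C8 and N5. The carboxamide group changes its carbon: it stands on C8 in the reactant and on the neighbouring C1 in the product. C2-C1 forms and C2-C8 breaks, so C2 exchanges one carbon partner for the other. C8-C1 drops to a single bond, and C8-N5 rises to a double bond. No hydrogen changes place. At the saddle point C2, C1 and C8 form a ring of three atoms, and the C8-N5 bond lies outside that ring. The product `N[C:2](=O)[CH:1](O)[C-:8]=[NH2+:5]` is new in three places. C1 is now a saturated carbon bearing a hydrogen, the hydroxyl group, the carboxamide group and C8. C8 has two neighbours, C1 and N5, and a formal negative charge. N5 bears two hydrogens, a double bond to C8 and a formal positive charge, and the molecule as a whole stays neutral. Gas phase, electronic energies, barriers from the minimum at the reactant end of the path; the geometries come from B3LYP-D3(BJ)/def2-SVP. At M06-2X/def2-TZVP this step's barrier is 59.8 kcal/mol, at ωB97M-V/def2-TZVP 59.0 kcal/mol: a move by -0.8 kcal/mol. In its class, 116 steps computed alike, the same change comes to -0.3 kcal/mol in the median and to between -1.1 kcal/mol and +0.6 kcal/mol in eight of ten: this step lies inside that span. Between M06-2X/def2-TZVP and ωB97M-V/def2-TZVP the class's median move is small, -0.3 kcal/mol: on a next step of this class computed alike it is the allowance that counts: 0.9 kcal/mol around the barrier at M06-2X/def2-TZVP with the median added, as in eight of ten or more of these steps. For this step the sum is 59.5 kcal/mol and the barrier at ωB97M-V/def2-TZVP 59.0 kcal/mol: 0.5 kcal/mol apart, within the allowance; with nothing added the two barriers lie 0.8 kcal/mol apart; this step is itself among the 116 steps counted.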